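What has to be known before any number? What sits where. In `C/[C:6](c1cccc([N+](=O)[O-])c1)=[S+:9]\[O-:7].FC(F)(F)[C:2]#[CH:1]>>C[C@:6]1(c2cccc([N+](=O)[O-])c2)[S:9][O:7][C:2](C(F)(F)F)=[CH:1]1`, C6 carries a methyl group and a nitro-substituted phenyl ring, and it is drawn double-bonded to S9. S9 bears a formal positive charge and is joined to O7, which bears a formal negative charge. On the alkyne, C2 carries the trifluoromethyl group and C1 carries a hydrogen. The new bond C6-C1 forms at the hydrogen-bearing carbon, and the new bond O7-C2 forms at the carbon with the trifluoromethyl group. C6-S9 drops to a single bond, and the C1-C2 triple bond drops to a double bond. The product ring has five atoms: C6, C1, C2, O7 and S9.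

The step drawn here, read from left to right, is a 1,3-dipolar cycloaddition of a sulfine (a thiocarbonyl oxide) to an alkyne.

How high is the barrier of this step? And what exactly does that question ask: which kind of energy, and counted from which zero?

A barrier needs a convention before it can be quoted: the level is ωB97M-V/def2-TZVP//B3LYP-D3(BJ)/def2-SVP in the gas phase and the energies are given in electronic energy, unless something else is named; a barrier is counted from the separated molecules. On that convention the step has a 19.6 kcal/mol barrier in electronic energy above the separated molecules at ωB97M-V/def2-TZVP//B3LYP-D3(BJ)/def2-SVP in the gas phase.

What becomes of that number once the molecules carry their vibrations at the zero point? The step then has a 20.5 kcal/mol barrier in electronic energy with zero-point energy above the separated molecules at ωB97M-V/def2-TZVP//B3LYP-D3(BJ)/def2-SVP in the gas phase. Enthalpy is the next kind to check, and there the step has a 20.0 kcal/mol barrier in enthalpy above the separated molecules at ωB97M-V/def2-TZVP//B3LYP-D3(BJ)/def2-SVP in the gas phase.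

A free energy asks for two further choices to be named: the treatment of the low modes and the standard state. Taking the low modes as harmonic, the calculation arrives at a 33.0 kcal/mol barrier in free energy (harmonic, 1 atm) above the separated molecules at ωB97M-V/def2-TZVP//B3LYP-D3(BJ)/def2-SVP in the gas phase. What happens with the other treatment of those modes? The step then has a 34.2 kcal/mol barrier in free energy (low modes after Grimme, 1 atm) above the separated molecules at ωB97M-V/def2-TZVP//B3LYP-D3(BJ)/def2-SVP in the gas phase.

That leaves the standard state. The standard state of a free energy for dissolved species is a fixed concentration of each species, in place of the fixed pressure of a gas. On that footing the harmonic treatment comes to a 31.1 kcal/mol barrier in free energy (harmonic, 1 M) above the separated molecules at ωB97M-V/def2-TZVP//B3LYP-D3(BJ)/def2-SVP in the gas phase. The Grimme treatment comes to a 32.3 kcal/mol barrier in free energy (low modes after Grimme, 1 M) above the separated molecules at ωB97M-V/def2-TZVP//B3LYP-D3(BJ)/def2-SVP in the gas phase.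

Every one of these barriers starts from the separated molecules. Is that the proper zero? The two partners also form a complex at the reactant end of the path, and from that minimum the step has a 22.9 kcal/mol barrier in electronic energy above the complex of the two partners at ωB97M-V/def2-TZVP//B3LYP-D3(BJ)/def2-SVP in the gas phase. In free energy at the concentration standard, the same minimum gives a 26.1 kcal/mol barrier in free energy (harmonic, 1 M) above the complex of the two partners at ωB97M-V/def2-TZVP//B3LYP-D3(BJ)/def2-SVP in the gas phase.

How far apart do the two zeros lie? Counted from the complex of the two partners the barrier in electronic energy at B3LYP-D3(BJ)/def2-SVP in the gas phase is 5.6 kcal/mol higher than counted from the separated molecules. Keep basis-set superposition in mind: with a double-zeta basis, partners that sit close use each other's basis functions, so the complex and the saddle point both come out a few kcal/mol too low relative to the separated molecules.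

Where does the step lead? The step has a -49.0 kcal/mol reaction energy in electronic energy between the minima at the two ends of the path at ωB97M-V/def2-TZVP//B3LYP-D3(BJ)/def2-SVP in the gas phase. The step also shows a -55.9 kcal/mol reaction energy in electronic energy between the minima at the two ends of the path at B3LYP-D3(BJ)/def2-SVP in the gas phase.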